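In `COc1ccc([CH:5]=[N+:8]=[N-:2])cc1.C/[CH:6]=[CH:7]\C=O>>COc1ccc([C@H:5]2[N:8]=[N:2][C@@H:7](C=O)[C@H:6]2C)cc1`, C5 carries one hydrogen and a para-methoxyphenyl ring, and it is doubly bonded to N8, which is doubly bonded in turn to the terminal N2. As drawn, N8 bears the formal positive charge and N2 the formal negative charge. In the partner, C6 carries a methyl group, C7 carries a formyl group, and a double bond joins the two carbons. Two bonds form, C5-C6 and N2-C7, and the product contains a five-membered ring of C5, N8, N2, C7 and C6. C5-N8 and C6-C7 each drop to a single bond. As drawn, from left to right, this step is a 1,3-dipolar cycloaddition of a diazo compound to an alkene.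

In the calculation, the reacting atoms at the saddle point form a ring of five atoms. The carbonyl group on C7 is s-cis there, with its oxygen on the same side of its bond to C7 as the double bond C6-C7. The saddle point and the minima on both sides were optimised at B3LYP-D3(BJ)/def2-SVP, and every other level here is a single point on those geometries. How high is the barrier at each of these levels, and how far does it differ from the value at the geometry's own level? What do the same levels give for the energy between the two sides? For the values below, the level is B3LYP-D3(BJ)/def2-SVP in the gas phase, the energies are given in electronic energy and a barrier is counted from the separated molecules, unless something else is named.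

The shifts come first, taken one functional after another, each with its basis sets. From B3LYP-D3(BJ)/def2-SVP to M06-2X/6-311+G(d,p)//B3LYP-D3(BJ)/def2-SVP the barrier, counted from the separated molecules, rises by 2.5 kcal/mol; both barriers are in electronic energy in the gas phase. With the second basis set on that same functional, from B3LYP-D3(BJ)/def2-SVP to M06-2X/def2-TZVP//B3LYP-D3(BJ)/def2-SVP the barrier, counted from the separated molecules, rises by 5.3 kcal/mol; both barriers are in electronic energy in the gas phase. Another functional enters next, with one basis set: from B3LYP-D3(BJ)/def2-SVP to ωB97M-V/def2-TZVP//B3LYP-D3(BJ)/def2-SVP the barrier, counted from the separated molecules, rises by 3.6 kcal/mol; both barriers are in electronic energy in the gas phase. For the last functional, from B3LYP-D3(BJ)/def2-SVP to ωB97X-D/6-311+G(d,p)//B3LYP-D3(BJ)/def2-SVP the barrier, counted from the separated molecules, rises by 3.1 kcal/mol; both barriers are in electronic energy in the gas phase. And with its second basis set, from B3LYP-D3(BJ)/def2-SVP to ωB97X-D/def2-TZVP//B3LYP-D3(BJ)/def2-SVP the barrier, counted from the separated molecules, rises by 5.6 kcal/mol; both barriers are in electronic energy in the gas phase.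

Now the barriers themselves, in that same order, with the geometry's own level at the head. Level after level on the same structures (the saddle point and the minima on both sides, from B3LYP-D3(BJ)/def2-SVP), the barrier in electronic energy above the separated molecules in the gas phase reads 5.6 kcal/mol at B3LYP-D3(BJ)/def2-SVP, 8.1 kcal/mol at M06-2X/6-311+G(d,p), 10.9 kcal/mol at M06-2X/def2-TZVP, 9.2 kcal/mol at ωB97M-V/def2-TZVP, 8.7 kcal/mol at ωB97X-D/6-311+G(d,p) and 11.2 kcal/mol at ωB97X-D/def2-TZVP.

The reaction energies stand in the same order. The step as drawn carries a reaction energy of -24.2 kcal/mol at B3LYP-D3(BJ)/def2-SVP in the gas phase, in electronic energy, between the separate, relaxed molecules of the two sides. Beside it stands a reaction energy of -32.6 kcal/mol at M06-2X/6-311+G(d,p)//B3LYP-D3(BJ)/def2-SVP in the gas phase, in electronic energy, between the separate, relaxed molecules of the two sides. The second basis set on that functional yields a reaction energy of -29.0 kcal/mol at M06-2X/def2-TZVP//B3LYP-D3(BJ)/def2-SVP in the gas phase, in electronic energy, between the separate, relaxed molecules of the two sides. Next comes a reaction energy of -33.6 kcal/mol at ωB97M-V/def2-TZVP//B3LYP-D3(BJ)/def2-SVP in the gas phase, in electronic energy, between the separate, relaxed molecules of the two sides. The two remaining single points give a reaction energy of -33.0 kcal/mol at ωB97X-D/6-311+G(d,p)//B3LYP-D3(BJ)/def2-SVP in the gas phase, in electronic energy, between the separate, relaxed molecules of the two sides and a reaction energy of -30.0 kcal/mol at ωB97X-D/def2-TZVP//B3LYP-D3(BJ)/def2-SVP in the gas phase, in electronic energy, between the separate, relaxed molecules of the two sides.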